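Bonds in play, read off `CC(C)OC[C@@:2]1([Cl:1])[N:7]=[N:9]1>>CC(C)OC[C:2][Cl:1].[N:7]#[N:9]`: C2-N7, C2-N9 and N7-N9. As drawn, from left to right, this step is a loss of dinitrogen from a diazirine to a carbene.

The reactant holds a ring of three atoms, C2, N7 and N9, with N7-N9 drawn as a double bond. C2 is the one carbon in that ring, and it has four neighbours: N7, N9, Cl1 and a methylene carbon. It bears no hydrogen. The methylene carbon leads to an ether oxygen, and that oxygen carries an isopropyl group. N7 and N9 each have two neighbours, one another and C2, and neither bears a hydrogen or any group outside the ring. No atom in the drawing has a formal charge.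

Now the bookkeeping of the change. C2-N7 breaks and C2-N9 breaks, two bonds lost from the same carbon in the same step, and the ring opens. No bond forms between atoms that were apart in the reactant. N7 and N9 are the one pair of ring atoms that stay joined: N7-N9 is drawn double on the left and triple on the right. The right side holds two molecules, dinitrogen, `N#N`, and the carbene `CC(C)OC[C:2][Cl:1]`, in which C2 now bears two substituents, Cl1 and the methylene carbon. The ether oxygen and the isopropyl group are drawn the same on both sides.

Gas phase, electronic energies, barriers from the reactant at its lowest located minimum; the geometries come from B3LYP-D3(BJ)/def2-SVP. -0.2 kcal/mol: by so much this step's barrier moves from B3LYP/def2-SVP, 35.0 kcal/mol, to B3LYP-D3(BJ)/def2-SVP, 34.8 kcal/mol. Of its class 56 steps are computed alike: for them that move has a median of -0.2 kcal/mol, and eight of ten lie between -0.9 kcal/mol and +0.7 kcal/mol: this step lies inside that span. A small median move, -0.2 kcal/mol: what counts on a next step of this class computed alike is the allowance, 0.9 kcal/mol around the barrier at B3LYP/def2-SVP with the median added: it held in eight of ten or more of these steps. On this step itself 35.0 kcal/mol with the median added gives 34.8 kcal/mol, 0.0 kcal/mol from the 34.8 kcal/mol at B3LYP-D3(BJ)/def2-SVP: within that allowance; taken as it is, the barrier at B3LYP/def2-SVP misses that at B3LYP-D3(BJ)/def2-SVP by 0.2 kcal/mol; this step is itself among the 56 steps counted.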